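Two reactions stand side by side, the phenylsulfonyl member `O=S(=O)(c1ccccc1)[CH:7]=[N+:2]=[N-:9].FC(F)[C:6]#[CH:4]>>O=S(=O)(c1ccccc1)[C@@H:7]1[N:2]=[N:9][CH:4]=[C:6]1C(F)F` and the hydrogen member `[CH2:7]=[N+:2]=[N-:9].FC(F)[C:6]#[CH:4]>>FC(F)[C:6]1=[CH:4][N:9]=[N:2][CH2:7]1`.

Taken from left to right as drawn, each of the two reactions is a 1,3-dipolar cycloaddition of a diazo compound to an alkyne.

In both reactions one molecule on the left-hand side is the same, `FC(F)[C:6]#[CH:4]`, an alkyne whose triple bond C6-C4 has a difluoromethyl group on C6 and a hydrogen on C4. Its companion on that side is in both members a diazo compound, a chain of C7, N2 and N9 with a positive formal charge on N2 and a negative one on N9: `O=S(=O)(c1ccccc1)[CH:7]=[N+:2]=[N-:9]` in the phenylsulfonyl member, `[CH2:7]=[N+:2]=[N-:9]` in the hydrogen member. The right-hand side of each reaction is a single molecule with a ring of five atoms, running C7, N2, N9, C4, C6 and back to C7, and it carries no formal charges. Two bonds form, C7-C6 and N9-C4, and they join the alkyne to both ends of the chain. C7-N2 drops to a single bond. C6-C4, triple on the left, stands as a double bond in the ring. No pair of atoms bonded on the left is parted on the right. The one group that is changed sits on C7, an atom whose bonds change: the phenylsulfonyl member has a phenylsulfonyl group there, bound through sulfur, where the hydrogen member has a hydrogen. On the right-hand side that group is on C7 still, a ring atom between N2 and C6.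

For both members the reaction energy is taken between the separate, relaxed molecules of the two sides, right-hand side less left-hand side; structures are not part of the comparison: reactants and products are those optimised at B3LYP-D3(BJ)/def2-SVP for both levels; the four reaction energies are electronic energies, computed for the gas phase; which member has the lower, that is the more negative, reaction energy is said only for differences above 1.0 kcal/mol.

The phenylsulfonyl member's reaction energy at M06-2X/def2-TZVP amounts to -54.5 kcal/mol, the hydrogen member's to -56.4 kcal/mol; the difference comes to 1.9 kcal/mol, and the lower value belongs to the hydrogen member.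

The phenylsulfonyl member has a reaction energy of -58.9 kcal/mol at ωB97M-V/def2-TZVP, the hydrogen member one of -60.5 kcal/mol; the difference comes to 1.6 kcal/mol, and the lower value belongs to the hydrogen member.

The hydrogen member's reaction energy less the phenylsulfonyl member's equals the energy of an exchange on paper, in which the hydrogen member's reaction runs forwards and the phenylsulfonyl member's backwards.

Putting ωB97M-V/def2-TZVP in place of M06-2X/def2-TZVP shifts the phenylsulfonyl member's reaction energy by -4.4 kcal/mol and the hydrogen member's by -4.1 kcal/mol; the difference between the two changes by 0.3 kcal/mol, from -1.9 kcal/mol to -1.6 kcal/mol.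

Within the class (566 counted pairs from 491 reactions), the median shift of a reaction energy is 5.2 kcal/mol in size, the median change of a difference 0.4 kcal/mol; eight in ten differences change by 0.7 kcal/mol or less; of 446 pairs with a lower member at M06-2X/def2-TZVP, that member is still the lower at ωB97M-V/def2-TZVP in 436, the other one in none, and the call is too close in 10; this pair is one of the pairs counted for the class.

In the case of one more pair from this class, the difference at ωB97M-V/def2-TZVP can be put equal to the one at M06-2X/def2-TZVP, a rule that is off by 0.7 kcal/mol or less eight times out of ten; of the 446 ranked pairs the ranking survives in 436; one reaction energy alone shifts by 5.2 kcal/mol in the median, at least double the 0.4 kcal/mol of a difference; the accuracy of either level is not what these counts test.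

For this pair the rule is off by 0.3 kcal/mol, a miss within the 0.7 kcal/mol that covers eight pairs in ten; the hydrogen member stays the lower member, at M06-2X/def2-TZVP and at ωB97M-V/def2-TZVP.

How often such an estimate holds was counted on some computed cases of the class; for further cases it may hold less often.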